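A: The forecaster could see the drawn structures, the bonds that change, the level and the medium. It could see no number of the calculation. The step as drawn is `O=[C:2]1[C@@H:6]2C[C@@H](Oc3ccccc3)[C@@H:9]([CH:5]=[CH:8]2)[O:4]1>>O=[C:2]=[O:4].c1ccc(O[C@@H]2C[CH:6]=[CH:8][CH:5]=[CH:9]2)cc1`. As drawn, from left to right, this step is a retro-Diels-Alder loss of carbon dioxide from the bicyclic adduct of a 2-pyrone and an alkene.

B: Walk me through the drawing. What is bonded to what?

A: C2 is the carbonyl carbon. It is bonded to O4 and to the bridgehead C6, and O4 is bonded to the other bridgehead, C9. A double bond between C5 and C8 spans the two bridgeheads, with C5 on C9 and C8 on C6. The other bridge is a methylene group and the carbon that bears the phenoxy group, and that carbon is the neighbour of C9.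

B: And what has to happen to those atoms?

A: C6-C2 and C9-O4 break. C2 and O4 leave with the carbonyl oxygen as carbon dioxide, `O=C=O`, and the ring that stays behind is `[CH:8]1=[CH:6]C[C@@H](Oc2ccccc2)[CH:9]=[CH:5]1`. In that ring C6-C8 rises to a double bond and C5-C9 rises to a double bond. C8-C5 drops to a single bond.

B: What did the forecaster make of the height of this climb?

A: The forecaster reasoned that six electrons had to reorganize while two bonds stretched together.

B: Does the phenoxy group enter into that?

A: The forecaster assumed that the phenoxy group could tune things only weakly through induction. It judged that the barrier would be that of the parent system.

B: And the two bonds that break, how did it rank them?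

A: The forecaster thought that C6-C2 was the weaker and less polar partner. It expected that bond to be stretched further because the carbonyl carbon was becoming linear. It reasoned that C9-O4 would be stretched less, with the oxygen lone pairs still partly bound to C9. The forecaster pictured both bonds broken to a moderate extent. It concluded that the transition state would be central.

B: Now the calculation. How high is the climb?

A: Barriers are counted from the reactant at its lowest located minimum; unless something else is named they are given in electronic energy, in the gas phase, at ωB97M-V/def2-TZVP//B3LYP-D3(BJ)/def2-SVP. On the geometries optimised at B3LYP-D3(BJ)/def2-SVP, the saddle point's and those of the minima on both sides, the barrier in electronic energy above the reactant at its lowest located minimum in the gas phase comes to 32.5 kcal/mol at B3LYP-D3(BJ)/def2-SVP, 40.2 kcal/mol at M06-2X/6-311+G(d,p), 38.1 kcal/mol at PBE0-D3(BJ)/def2-SVP, 36.2 kcal/mol at PBE0-D3(BJ)/def2-TZVP and 39.8 kcal/mol at ωB97M-V/def2-TZVP. The blind forecast of 33.0 kcal/mol for the barrier in electronic energy above the reactant at its lowest located minimum at ωB97M-V/def2-TZVP//B3LYP-D3(BJ)/def2-SVP in the gas phase lies 6.8 kcal/mol under the calculated value.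

B: What separates the two sides of the step?

A: The balance of the step is a -1.4 kcal/mol reaction energy in electronic energy between the separate, relaxed molecules of the two sides at ωB97M-V/def2-TZVP//B3LYP-D3(BJ)/def2-SVP in the gas phase.

B: Does a continuum medium move the barrier?

A: Going from the gas phase to a conductor-like polarizable continuum model of acetonitrile at B3LYP-D3(BJ)/def2-SVP, in electronic energy, lowers the barrier, counted from the reactant at its lowest located minimum, by 1.6 kcal/mol. Going from the gas phase to a conductor-like polarizable continuum model of toluene at B3LYP-D3(BJ)/def2-SVP, in electronic energy, moves the barrier, counted from the reactant at its lowest located minimum, by 0.8 kcal/mol, which counts as about the same.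

B: Then on to the saddle point itself. What kind of path leads over it?

A: The path has a single stage. The saddle point carries a single imaginary frequency of 505i cm-1. Of the stretching of the two breaking bonds in the imaginary mode, C6-C2 makes up 63%.

B: Start with the carbon-carbon bond.

A: The optimised structures have C6-C2 measuring 1.53 Å at the reactant end of the path, and then C6-C2 measuring 1.78 Å at the transition state. The forecast of 2.25 Å for C6-C2 is 0.47 Å longer than the calculated value.

B: And the carbon-oxygen bond?

A: Here the structures have C9-O4 measuring 1.45 Å at the reactant end of the path, and then C9-O4 measuring 2.19 Å at the transition state. The forecast of 2.00 Å for C9-O4 is 0.19 Å shorter than the calculated value.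

B: Distances are one measure. How far have the bonds come in their order?

A: Charges are IAO charges and bond orders are Wiberg bond orders in the IAO basis, at B3LYP-D3(BJ)/def2-SVP. The two breaking bonds stand with C6-C2 with a bond order of 0.60 at the transition state and C9-O4 with a bond order of 0.27. The ring has C6-C8 with a bond order of 1.27, C5-C9 with a bond order of 1.45 and C8-C5 with a bond order of 1.44. The departing fragment has O4-C2 with a bond order of 1.50.

B: What happens on the oxygen itself?

A: That atom carries a charge of -0.34 e on O4 at the reactant end of the path, and then a charge of -0.44 e on O4 at the transition state.

B: Put the bond changes on a common scale.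

A: C6-C2 has covered 36% of the way to its product bond order, and C9-O4 has covered 71% of the way to its product bond order. Along the path C9-O4 changes before C6-C2. The two breaking bonds have made 53% of their change in bond order on average at the transition state. The blind forecast that the transition state would be central holds: the saddle point is central.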